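Notes to self. Bonds to make and break in `[CH3:7][OH:5].COC[C:2](CC(C)C)=[O:4]>>[CH2:7]=[O:5].COC[C@H:2](CC(C)C)[OH:4]`: H7-C2 and H5-O4 form, H7-C7 and O5-H5 break. The step drawn here, read from left to right, is an uncatalysed transfer of two hydrogens from an alcohol to a carbonyl group. The alcohol is methanol: its carbon C7 carries three hydrogens, H7 among them, and its oxygen O5 carries H5. The other partner is a ketone, with C2 as the carbonyl carbon and O4 as the carbonyl oxygen. C2 also bears a methoxymethyl group and an isobutyl group. H7 passes from carbon to carbon, H5 from oxygen to oxygen. On the methanol side, C7-O5 rises to a double bond, and the product is formaldehyde, with C7 holding its two remaining hydrogens. On the ketone side, C2-O4 drops to a single bond, and O4 becomes a hydroxyl oxygen. C2 goes from three neighbours to four: H7, O4, the methoxymethyl group and the isobutyl group. These four are all different, and the product alcohol is drawn with one defined configuration at C2. One level serves throughout, B3LYP-D3(BJ)/def2-SVP, and the energies are electronic; the geometries are those optimised in the gas phase, and a solvent model enters by single-point energies on them; every barrier is taken from the separated molecules. The barrier of this step is 24.8 kcal/mol in a conductor-like polarizable continuum model of acetonitrile, 24.0 kcal/mol in the SMD (solvation model based on density) continuum model of acetonitrile: the change of model shifts the barrier by -0.8 kcal/mol. In the class as counted, 249 steps, eight of ten shifts lie from -1.0 kcal/mol to -0.5 kcal/mol, around a median of -0.8 kcal/mol; this step belongs to those counted and lies within that span. When a further step of the class is taken up, the barrier in the SMD model of acetonitrile is estimated as the one in the conductor-like model of acetonitrile less 0.8 kcal/mol; the margin that goes with the estimate is 0.3 kcal/mol, the span's greatest distance from the median; such a margin leaves each model's own error aside. Put to this step, the rule gives 24.8 kcal/mol less 0.8 kcal/mol, or 24.0 kcal/mol: to the tenth the barrier computed in the SMD model of acetonitrile; had nothing been taken off, 0.8 kcal/mol would lie between the two. On the same geometries the more reliable ωB97M-V/def2-TZVP puts this step's gas-phase barrier 9.0 kcal/mol higher than B3LYP-D3(BJ)/def2-SVP does.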